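`C/[CH:2]=[CH:6]\[C:8](N)=[CH:7]/N`

What stays the same in both reactions: a four-carbon diene chain C2, C6, C8, C7, with a methyl group on C2, an amino group on C8 and an amino group on C7, closing to a cyclobutene. The hydrogen member is `C/[CH:2]=[CH:6]\[C:8](N)=[CH:7]/N>>C[C@H:2]1[CH:6]=[C:8](N)[C@@H:7]1N` and the hydroxy member is `C/[CH:2]=[CH:6]\[C:8](N)=[C:7](/N)O>>C[C@@H:2]1[CH:6]=[C:8](N)[C@:7]1(N)O`. In each, C7-C2 forms as the one new bond. C8-C7 drops to a single bond, C8-C6 rises to a double bond, and C6-C2 drops to a single bond. The reacting atoms form a ring of four atoms at the transition state.

The one change: the hydrogen on C7 is swapped for a hydroxy group. C7 is an atom that gains a bond, so the change sits directly on a reacting atom, at one terminus of the new bond.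

Questions to keep open. What does the swap do to the barrier? How far has C7-C2 come at each saddle point? What charge sits at each end of that bond? Where does each step end?

Convention for the energies: what follows is electronic energy at ωB97M-V/def2-TZVP on geometries from B3LYP-D3(BJ)/def2-SVP in the gas phase wherever nothing else is named, with each barrier counted from the minimum at the reactant end of the path. On the barriers, the calculation finds that from the hydrogen member to the hydroxy member the barrier in electronic energy above the minimum at the reactant end of the path at ωB97M-V/def2-TZVP//B3LYP-D3(BJ)/def2-SVP in the gas phase goes down by 2.6 kcal/mol, from 51.9 kcal/mol to 49.3 kcal/mol.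

Now the transition states. A note on definitions: bond orders are Wiberg bond orders in the IAO basis and charges are IAO charges, at B3LYP-D3(BJ)/def2-SVP. The bond that touches the changed atom is C7-C2. In the optimised saddle points, C7-C2 has made 48% of its change in bond order at the transition state of the hydrogen member, and C7-C2 has made 43% of its change in bond order at the transition state of the hydroxy member. As for position on the path, the transition state is central in both members.

The atom that carries the new group comes next: the charge on C7 at the transition state of the hydrogen member, -0.06 e, is more negative than that at the transition state of the hydroxy member, 0.28 e. Then the other terminus of the new bond, where nothing was changed as drawn: the charge on C2 at the transition state of the hydroxy member, -0.19 e, is more negative than that at the transition state of the hydrogen member, -0.14 e.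

For the end points of the two steps, the reaction energy in electronic energy between the minima at the two ends of the path at ωB97M-V/def2-TZVP//B3LYP-D3(BJ)/def2-SVP in the gas phase for the hydroxy member, 10.3 kcal/mol, is higher than that for the hydrogen member, 4.0 kcal/mol.

Cross-check at the level of the geometries: the hydrogen member has a barrier of 49.0 kcal/mol in electronic energy above the minimum at the reactant end of the path at B3LYP-D3(BJ)/def2-SVP in the gas phase for the hydrogen member. The hydroxy member has a barrier of 48.8 kcal/mol in electronic energy above the minimum at the reactant end of the path at B3LYP-D3(BJ)/def2-SVP in the gas phase for the hydroxy member.

Which charge goes along with the barrier in this pair?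

In this pair the lower barrier in electronic energy above the minimum at the reactant end of the path at ωB97M-V/def2-TZVP//B3LYP-D3(BJ)/def2-SVP in the gas phase goes with the more negative charge on C2 at the transition state.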